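Which bonds change in the step `CC(C)/[CH:9]=[S+:2]/[O-:4].CS(=O)(=O)[C:8](C)=[CH2:7]>>CC(C)[C@H:9]1[S:2][O:4][C@:8](C)(S(C)(=O)=O)[CH2:7]1`, and what barrier does it have in two kinds of calculation?

In `CC(C)/[CH:9]=[S+:2]/[O-:4]`, C9 carries an isopropyl group and one hydrogen and is double-bonded to S2; S2 bears a formal positive charge and is bonded to O4, which bears a formal negative charge. In `[CH2:7]=[C:8](C)S(C)(=O)=O`, C8 carries a methyl group and a methanesulfonyl group, and a double bond joins it to C7, a methylene end with two hydrogens.

The step drawn here, read from left to right, is a 1,3-dipolar cycloaddition of a sulfine (a thiocarbonyl oxide) to an alkene.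

C9, S2 and O4 are the three atoms of the dipole, and C7 and C8 are the two alkene carbons. Two bonds form: C9-C7 joins the sulfine carbon to the methylene end, and O4-C8 joins the sulfine oxygen to the alkene carbon that carries the methyl and methanesulfonyl groups. C9-S2 drops to a single bond, and C7-C8 drops to a single bond. No bond to the isopropyl, methyl or methanesulfonyl group changes. At the saddle point the reacting atoms form a ring of five atoms, and the shape of the transition state is exo.

The product `CC(C)[C@@H:9]1[CH2:7][C@@:8](C)(S(C)(=O)=O)[O:4][S:2]1` holds a new saturated five-membered ring. In it S2 carries no formal charge and is bonded to C9 and O4, while O4 links S2 to C8. C8 now bears O4, C7, the methyl group and the methanesulfonyl group; C9 bears S2, C7, the isopropyl group and its hydrogen; C7 is a ring methylene. C8 and C9 are both stereocentres, each drawn with a defined configuration.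

Electronic energies in the gas phase, barriers from the complex of the two partners; both levels on geometries from B3LYP-D3(BJ)/def2-SVP. Counted from the separated molecules this step's barrier at B3LYP-D3(BJ)/def2-SVP is 1.1 kcal/mol: the two first bind to a complex 14.3 kcal/mol below them, and it is from that complex that the climb to the saddle point starts; so the barriers here count from it. The depth of the complex is no sharp number here: in a double-zeta basis close partners borrow each other's basis functions, and that lowers both the complex and the transition state by a few kcal/mol against the separated molecules. This step's barrier is 15.4 kcal/mol at B3LYP-D3(BJ)/def2-SVP and 20.7 kcal/mol at B3LYP-D3(BJ)/def2-TZVP: it moves by +5.3 kcal/mol. Over 450 steps of the class, computed alike, that change has a median of +5.7 kcal/mol; its middle eight tenths run from +4.5 kcal/mol to +6.9 kcal/mol: this step lies inside that span. The barrier at B3LYP-D3(BJ)/def2-SVP with the class's median added came within 1.2 kcal/mol of the barrier at B3LYP-D3(BJ)/def2-TZVP in eight of ten or more of these steps: allow for as much on a next step of the class. On this step itself 15.4 kcal/mol with the median added gives 21.1 kcal/mol, 0.4 kcal/mol from the 20.7 kcal/mol at B3LYP-D3(BJ)/def2-TZVP: within that allowance; without the median added the miss is 5.3 kcal/mol; this step is itself among the 450 steps counted.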